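The step is drawn as `CO/[CH:7]=[CH:8]/COC/[CH:9]=[C:5](\C(F)(F)F)[CH:6]=[CH2:2]>>CO[C@@H:7]1[CH2:2][CH:6]=[C:5](C(F)(F)F)[C@H:9]2COC[C@H:8]21`. A methoxy group sits on C7. Its doubly bonded neighbour C8 carries a chain of methylene, oxygen and methylene that runs to C9. C9 is doubly bonded to C5, which bears a trifluoromethyl group and is joined to C6, and C6 is doubly bonded to the methylene end C2. Two bonds form, C2-C7 and C9-C8. C7-C8, C2-C6 and C5-C9 each drop to a single bond, and C6-C5 rises to a double bond. The product holds a ring of six carbons fused to a five-membered ring with the oxygen in it. As drawn, from left to right, this step is an intramolecular Diels-Alder reaction.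

How high is the barrier of this step? And how far does that figure depend on the kind of energy and on the level of theory? A figure needs a convention. The level is ωB97M-V/def2-TZVP//B3LYP-D3(BJ)/def2-SVP in the gas phase and the energies are given in electronic energy, unless something else is named; a barrier is counted from the reactant at its lowest located minimum. On that footing, the step faces a barrier in electronic energy above the reactant at its lowest located minimum at ωB97M-V/def2-TZVP//B3LYP-D3(BJ)/def2-SVP in the gas phase that comes to 29.2 kcal/mol.

What becomes of this figure once vibrations enter? With the zero-point term included, the step shows a barrier in electronic energy with zero-point energy above the reactant at its lowest located minimum at ωB97M-V/def2-TZVP//B3LYP-D3(BJ)/def2-SVP in the gas phase that comes to 29.5 kcal/mol. Seen as a shift, going from electronic energy to electronic energy with zero-point energy at B3LYP-D3(BJ)/def2-SVP in the gas phase moves the barrier, counted from the reactant at its lowest located minimum, by 0.3 kcal/mol, which counts as about the same. Enthalpy is the next kind, and here the step shows a barrier in enthalpy above the reactant at its lowest located minimum at ωB97M-V/def2-TZVP//B3LYP-D3(BJ)/def2-SVP in the gas phase that comes to 28.4 kcal/mol. As a shift, going from electronic energy to enthalpy at B3LYP-D3(BJ)/def2-SVP in the gas phase moves the barrier, counted from the reactant at its lowest located minimum, by 0.8 kcal/mol, which counts as about the same.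

The free energy of activation is the difference in free energy between the transition state and the reactant, the quantity that transition-state theory connects to a rate constant. The harmonic treatment of the vibrations gives a barrier in free energy (harmonic, 1 atm) above the reactant at its lowest located minimum at ωB97M-V/def2-TZVP//B3LYP-D3(BJ)/def2-SVP in the gas phase that comes to 31.8 kcal/mol. Expressed as a shift, going from electronic energy to free energy (harmonic, 1 atm) at B3LYP-D3(BJ)/def2-SVP in the gas phase raises the barrier, counted from the reactant at its lowest located minimum, by 2.6 kcal/mol. The treatment of the low modes is the next choice, and it gives a barrier in free energy (low modes after Grimme, 1 atm) above the reactant at its lowest located minimum at ωB97M-V/def2-TZVP//B3LYP-D3(BJ)/def2-SVP in the gas phase that comes to 30.9 kcal/mol. The corresponding shift is this: going from electronic energy to free energy (low modes after Grimme, 1 atm) at B3LYP-D3(BJ)/def2-SVP in the gas phase raises the barrier, counted from the reactant at its lowest located minimum, by 1.7 kcal/mol. The standard state is the last choice. The harmonic treatment then gives a barrier in free energy (harmonic, 1 M) above the reactant at its lowest located minimum at ωB97M-V/def2-TZVP//B3LYP-D3(BJ)/def2-SVP in the gas phase that comes to 31.8 kcal/mol. The treatment of the low modes gives a barrier in free energy (low modes after Grimme, 1 M) above the reactant at its lowest located minimum at ωB97M-V/def2-TZVP//B3LYP-D3(BJ)/def2-SVP in the gas phase that comes to 30.9 kcal/mol.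

What does the electronic barrier do when the geometries stay and the level of the energy is exchanged? On the geometries optimised at B3LYP-D3(BJ)/def2-SVP, the saddle point's and those of the minima on both sides, the barrier in electronic energy above the reactant at its lowest located minimum in the gas phase comes to 23.7 kcal/mol at B3LYP-D3(BJ)/def2-SVP, 23.7 kcal/mol at B3LYP-D3(BJ)/6-31G(d), 22.9 kcal/mol at PBE0-D3(BJ)/def2-TZVP, 29.6 kcal/mol at ωB97X-D/6-311+G(d,p) and 29.2 kcal/mol at ωB97M-V/def2-TZVP. Taken one at a time, going from B3LYP-D3(BJ)/def2-SVP to B3LYP-D3(BJ)/6-31G(d)//B3LYP-D3(BJ)/def2-SVP, in electronic energy in the gas phase, moves the barrier, counted from the reactant at its lowest located minimum, by 0.0 kcal/mol, which counts as about the same. Next, going from B3LYP-D3(BJ)/def2-SVP to PBE0-D3(BJ)/def2-TZVP//B3LYP-D3(BJ)/def2-SVP, in electronic energy in the gas phase, moves the barrier, counted from the reactant at its lowest located minimum, by 0.8 kcal/mol, which counts as about the same. The remaining comparison is this: going from B3LYP-D3(BJ)/def2-SVP to ωB97X-D/6-311+G(d,p)//B3LYP-D3(BJ)/def2-SVP, in electronic energy in the gas phase, raises the barrier, counted from the reactant at its lowest located minimum, by 5.9 kcal/mol.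

Where does the step lead? The step has a reaction energy of -35.2 kcal/mol in electronic energy between the minima at the two ends of the path at ωB97M-V/def2-TZVP//B3LYP-D3(BJ)/def2-SVP in the gas phase. The path shows a reaction energy of -30.2 kcal/mol in electronic energy between the minima at the two ends of the path at B3LYP-D3(BJ)/def2-SVP in the gas phase.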